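I have one drawing in front of me: `c1(=O)[nH]c2cc[c:7]([cH:3][c:8]2c(=O)n1CCC1CCCCC1)N.[CH3:9]>>C1CCCCC1CCn1c(=O)[nH]c2[c:8](c1=O)[C@H:3]([C:7](N)C=C2)[CH3:9]`.

The forecaster thought of C3 at once. The forecaster pictured C3 turning from flat to tetrahedral at the new C3-C9 bond.

Now I read the drawing for myself. The substrate has a six-membered carbocyclic ring fused to a second six-membered ring. That second ring holds two nitrogens and two carbonyl groups. One of those nitrogens carries the cyclohexylethyl chain. C3 is a carbocyclic ring carbon with one hydrogen. Its ring neighbours are C7, which carries the amino group, and C8, a fusion carbon. C9 is the methyl carbon. One bond forms, C3-C9. C7-C3 becomes a single bond. C8-C3 falls to a single bond.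

The change drawn is an addition of a small carbon radical to a carbon of a six-membered aromatic ring.

Back to the forecaster, step by step. The forecaster reasoned that the carbocyclic ring would pay a cost here. The forecaster reasoned that the new carbon-carbon bond would largely repay that cost. The unpaired electron should spread toward C7 and C8. The amino group on C7 should stabilise it as a donor. The carbonyl group at C8 should stabilise it as an acceptor. The forecaster concluded that both should lower the barrier slightly relative to plain benzene. The forecaster judged the methyl radical nearly neutral in polarity, so neither effect should be large. The chain should be too remote to matter. Joining two separated species should add an entropy cost on top of the electronic barrier. The forecaster expected an early transition state. The forecaster expected a long forming bond there.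

I commit to those two targets, a barrier and a length. Now the calculation.

For the energies, the zero is the separated molecules, with gas-phase free energy (low modes after Grimme, at 298 K and 1 atm). The origin of both geometries and energies is a neural network potential, OrbMol v2.

I take the whole step at once: a reaction energy of -13.6 kcal/mol, between the separated, relaxed molecules of both sides. This step carries a barrier of 14.8 kcal/mol. The blind guess of 17.0 kcal/mol for the barrier proved 2.2 kcal/mol too high. A single starting conformer lies behind the barrier.

Next, the ring bonds at C3. I write down C7-C3 at 1.38 Å at the reactant end, then C7-C3 at 1.41 Å at the saddle, then C7-C3 at 1.50 Å at the product end of the path. The other ring bond gives C8-C3 measuring 1.39 Å at the start of the path, then C8-C3 at 1.41 Å in the transition structure, then C8-C3 at 1.50 Å in the path's last minimum.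

Now the new bond. I note a C3-C9 length of 1.55 Å at the path's end and C3-C9 at 2.27 Å in the transition state. The guess of 2.27 Å for C3-C9 was right to the printed digit. The potential imitates ωB97M-V with def2-TZVPD. To match DFT on like steps, the energy of the separated reactants was raised by four tenths of a kcal/mol.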